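The question: for the step `N#Cc1cccc(/[CH:2]=[CH:3]/[CH2:9][B:5]2OCCO2)c1>>N#Cc1cccc([C@@H:2]([CH:3]=[CH2:9])[B:5]2OCCO2)c1`, which bonds change between which atoms, and what barrier does the calculation give for it? At boron, B5-C2 forms and B5-C9 breaks. The step drawn here, read from left to right, is a 1,3-borotropic shift of an allylboron compound. The reactant holds its allyl unit in the three carbons C9, C3 and C2. C9 is a methylene carbon joined to boron B5 and to C3. C3 bears one hydrogen and is double-bonded to C2. C2 bears one hydrogen and a benzene ring, and the double bond is drawn E, with that ring and C9 on opposite sides of it. The benzene ring carries a cyano group meta to C2. B5 has three neighbours: C9 and two oxygens. Those two oxygens belong to a five-membered ring with B5 and two methylene carbons, and this ring is drawn unchanged on both sides of the arrow. Neither side carries a formal charge, and no atom enters or leaves: reactant and product are isomers. In the same step, C9-C3 rises to a double bond and C3-C2 drops to a single bond. New in the product is a terminal vinyl group made of C3 and C9, with C9 now a methylene end free of boron. C2 now bears B5, the vinyl group, the benzene ring and one hydrogen: four different groups, which make it a stereocentre, drawn here as a single configuration. Barriers from the reactant at its lowest located minimum, in electronic energy, in the gas phase, on geometries optimised at B3LYP-D3(BJ)/def2-SVP. At B3LYP-D3(BJ)/def2-SVP this step's barrier is 41.8 kcal/mol, at ωB97M-V/def2-TZVP 40.4 kcal/mol: a move by -1.4 kcal/mol. In its class, 49 steps computed alike, the same change comes to -1.6 kcal/mol in the median and to between -2.9 kcal/mol and -0.7 kcal/mol in eight of ten: this step lies inside that span. In eight of ten or more of these steps the class's median, added to the barrier at B3LYP-D3(BJ)/def2-SVP, gave the barrier at ωB97M-V/def2-TZVP to within 1.3 kcal/mol: on a next step of the class computed alike allow for that much. On this step itself 41.8 kcal/mol with the median added gives 40.2 kcal/mol, 0.2 kcal/mol from the 40.4 kcal/mol at ωB97M-V/def2-TZVP: within that allowance; taken as it is, the barrier at B3LYP-D3(BJ)/def2-SVP misses that at ωB97M-V/def2-TZVP by 1.4 kcal/mol; this step is itself among the 49 steps counted.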